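In `CO[C@H:4]1[CH2:6][C@H:3]1O>>CO[CH2:4]/[CH:6]=[CH:3]\O`, C4-H6 has to be made, while C6-H6 and C4-C3 have to be broken. A carbon-hydrogen bond forms, a carbon-carbon bond breaks, a carbon-hydrogen bond breaks and a carbon-carbon single bond becomes a double bond: this step and the other members of its class, steps that start from one molecule, taken from two public data sets and computed anew, share this pattern of bonds. Membership goes by the changing bonds and by which of them share an atom, not by what else the molecule bears; the largest member has 10 non-hydrogen atoms. The reactant is a cyclopropane, with the three carbons C3, C4 and C6 joined in a ring. C4 carries a methoxy group and one hydrogen. C3 carries a hydroxyl group and one hydrogen. C6 is the methylene corner of the ring, with H6 and a second hydrogen and no oxygen on it. Both oxygen-bearing carbons are stereocentres as drawn. C4-C3 is the ring bond that joins those two carbons, and breaking it opens the ring to a chain of three carbons with C6 in the middle. H6 leaves C6 and ends up on C4, the carbon with the methoxy group. C6-C3 rises to a double bond. At the saddle point the reacting atoms form a ring of four atoms. The product is an open-chain enol: C4 is now a methylene carbon, C6 bears a single hydrogen, and the new double bond is drawn with the hydroxyl group and the methoxymethyl group on the same side. Both barriers are electronic energies in the gas phase, counted from the minimum at the reactant end of the path, on geometries from B3LYP-D3(BJ)/def2-SVP. Between B3LYP/def2-SVP and B3LYP-D3(BJ)/def2-SVP this step's barrier moves by -0.1 kcal/mol: from 72.4 kcal/mol to 72.3 kcal/mol. For that change the class's median is -0.2 kcal/mol over 309 steps computed alike; eight of ten lie between -0.6 kcal/mol and +0.3 kcal/mol; this step lies inside that span. A small median move, -0.2 kcal/mol: the allowance is what to mind; what carries over to a next step computed alike is the barrier at B3LYP/def2-SVP plus the class's median, with an allowance of 0.5 kcal/mol, as an estimate of the barrier at B3LYP-D3(BJ)/def2-SVP: the sum lay that near in eight of ten or more of the steps counted. This step's own barriers, 72.4 kcal/mol at B3LYP/def2-SVP and 72.3 kcal/mol at B3LYP-D3(BJ)/def2-SVP, differ by 0.1 kcal/mol; with the median added the sum reads 72.2 kcal/mol and misses by 0.1 kcal/mol: within the allowance. This step is itself among the 309 steps counted.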